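I begin with what is drawn. The ethyl member starts from `CC[C:5]1=[CH:3][S:8][C:9](C)(C)[CH:6]=[CH:1]1`. The ring has six atoms: C5, C3, S8, C9, C6 and C1. Two methyl groups sit on C9, and C9 is bonded directly to S8. The ethyl group sits on C5. The other member starts from `C[C:9]1(C)[CH:6]=[CH:1][C:5](c2ncco2)=[CH:3][S:8]1`, with an oxazol-2-yl group on C5. That group is the one change.

Now I write out the step: `CC[C:5]1=[CH:3][S:8][C:9](C)(C)[CH:6]=[CH:1]1>>CC/[C:5]([CH:3]=[S:8])=[CH:1]/[CH:6]=[C:9](C)C`. S8-C9 breaks and the ring opens to a chain. One end of the chain is a thioaldehyde. The other end carries the two methyl groups. I follow the drawn bonds around the ring. S8-C3 rises to a double bond. C5-C3 drops to a single bond. C1-C5 rises to a double bond. C6-C1 drops to a single bond. C9-C6 rises to a double bond.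

I place the varied group next. C5 is bonded to C3, and C3 is bonded to S8. The group therefore stands on neither end of the breaking bond, and its atom is one step away from S8's neighbour.

What would a forecaster make of this? The forecaster reasoned that S8 would take on negative character as the bond breaks. It thought the ethyl group would do next to nothing for the delocalization. The forecaster argued that the oxazol-2-yl ring would accept electron density through C5 and C3. It assumed the same conjugation would already be present in the reactant, and it reasoned that this would hold the effect down. The forecaster expected the oxazol-2-yl member to have the lower barrier, and it guessed a value for the gap.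

Energies are given in electronic energy at ωB97M-V/def2-TZVP//B3LYP-D3(BJ)/def2-SVP in the gas phase, unless something else is named, and a barrier is counted from the reactant at its lowest located minimum. On the direction: the blind forecast that the oxazol-2-yl member would have the lower barrier holds: the barrier in electronic energy above the reactant at its lowest located minimum at ωB97M-V/def2-TZVP//B3LYP-D3(BJ)/def2-SVP in the gas phase for the ethyl member, 32.9 kcal/mol, is higher than that for the oxazol-2-yl member, 31.6 kcal/mol. In the calculation, the barrier in electronic energy above the reactant at its lowest located minimum at ωB97M-V/def2-TZVP//B3LYP-D3(BJ)/def2-SVP in the gas phase of the oxazol-2-yl member lies 1.3 kcal/mol below that of the ethyl member. The blind forecast of 2.0 kcal/mol for the gap by which the oxazol-2-yl member would lie below the other, both barriers taken in electronic energy above the reactant at its lowest located minimum at ωB97M-V/def2-TZVP//B3LYP-D3(BJ)/def2-SVP in the gas phase, came out 0.7 kcal/mol too large, which counts as a hit. I also have a second pair of barriers. The barrier in electronic energy above the reactant at its lowest located minimum at B3LYP-D3(BJ)/def2-SVP in the gas phase for the ethyl member, 24.5 kcal/mol, and that for the oxazol-2-yl member, 23.8 kcal/mol, are about the same.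

Now I look at the two transition states. I take S8-C9, the one bond that breaks. S8-C9 at the transition state of the oxazol-2-yl member, 2.72 Å, is longer than that bond at the transition state of the ethyl member, 2.64 Å. I want its progress too. By bond order is meant the Wiberg bond order in the IAO basis, at B3LYP-D3(BJ)/def2-SVP. S8-C9 stands at 74% of its change in bond order at the transition state of the ethyl member, and S8-C9 stands at 79% of its change in bond order at the transition state of the oxazol-2-yl member. The transition state is late in both members.

I turn to where the step ends. The reaction energy in electronic energy between the reactant and the product, each at its lowest located minimum at ωB97M-V/def2-TZVP//B3LYP-D3(BJ)/def2-SVP in the gas phase for the oxazol-2-yl member, 21.2 kcal/mol, is higher than that for the ethyl member, 17.5 kcal/mol.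

Does the S8-C9 distance at the transition state go along with the barrier here?

In this pair the lower barrier in electronic energy above the reactant at its lowest located minimum at ωB97M-V/def2-TZVP//B3LYP-D3(BJ)/def2-SVP in the gas phase goes with the longer S8-C9 distance at the transition state.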